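Let us start at the reactant end of the path, where you have two molecules and neither new bond exists yet. Here is the whole change as drawn: `c1csc([C:3]#[N+:1][O-:5])c1.O=C/[CH:2]=[CH:8]/Cl>>O=C[C@@H:2]1[O:5][N:1]=[C:3](c2cccs2)[C@H:8]1Cl`. The step drawn here, read from left to right, is a 1,3-dipolar cycloaddition of a nitrile oxide to an alkene.

Take the molecule on the left, `c1csc([C:3]#[N+:1][O-:5])c1`. A five-membered ring holding sulfur is attached to C3, C3 is drawn with a triple bond to N1, and N1 carries O5. Notice the formal charges: plus on N1, minus on O5. Now the molecule on the right, `O=C/[CH:2]=[CH:8]/Cl`. C8 and C2 share a double bond, C8 carries the chlorine, and C2 carries the aldehyde group.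

Which bonds must change? Compare both sides and you can read it off. C3-C8 forms, and O5-C2 forms. C8-C2 drops to a single bond, and C3-N1 is drawn triple on the left and double on the right. The product, `O=C[C@@H:2]1[O:5][N:1]=[C:3](c2cccs2)[C@H:8]1Cl`, holds a ring of five atoms: C2, O5, N1, C3 and C8. You can also see that the chlorine ends up on the ring carbon joined to C3, and the aldehyde group on the ring carbon joined to O5. At the transition state the carbonyl group on C2 is s-cis: its oxygen lies on the same side of its bond to C2 as the double bond C8-C2.

So what is open? You want to know where the transition state lies, how high the barrier is, and how much energy the whole step releases. Let us walk the path and find out. What follows is electronic energy at B3LYP-D3(BJ)/def2-SVP in the gas phase, with each barrier counted from the complex of the two partners, wherever nothing else is named. Bond orders are Wiberg bond orders in the IAO basis and charges are IAO charges.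

Keep your eye on two pairs of atoms, C3 with C8 and O5 with C2. The point at 25% of the stretch of the path in which the bonds change has an electronic energy at B3LYP-D3(BJ)/def2-SVP in the gas phase of 13.9 kcal/mol above the complex of the two partners, with 2.22 Å for C3-C8 (bond order 0.24), 2.37 Å for O5-C2 (0.14).

Where does the transition state lie? 34% of the stretch of the path in which the bonds change lies before the transition state. And how high is it? The calculation gives a barrier of 14.8 kcal/mol at B3LYP-D3(BJ)/def2-SVP in the gas phase, in electronic energy, above the complex of the two partners. Beside it stands a barrier of 17.4 kcal/mol at ωB97M-V/def2-TZVP//B3LYP-D3(BJ)/def2-SVP in the gas phase, in electronic energy, above the complex of the two partners.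

Is this transition state early or late? Early or late is judged here by the bond orders: on average the two forming bonds have come 30% of their way at the transition state (early under 40%, late over 60%), which makes it early; the place on the way, in per cent of the stretch, is a second measure. The path has a single stage.

Now look again at C3 with C8 and O5 with C2, this time on the product side of the transition state. The point at 48% of the stretch of the path in which the bonds change has an electronic energy at B3LYP-D3(BJ)/def2-SVP in the gas phase of 11.5 kcal/mol above the complex of the two partners, with 1.90 Å for C3-C8 (bond order 0.60), 2.19 Å for O5-C2 (0.36).

From the point at 48% of that stretch the energy has 42.7 kcal/mol yet to fall to the minimum at the product end of the path. The step as a whole comes out with a reaction energy of -31.2 kcal/mol at B3LYP-D3(BJ)/def2-SVP in the gas phase, in electronic energy, between the minima at the two ends of the path. B3LYP-D3(BJ)/def2-SVP puts this step's reaction energy too high: on the same geometries ωB97M-V/def2-TZVP gives -41.7 kcal/mol.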